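Start with what the two paths share. You have the same two molecules each time: `N#C[C:1]#[N+:4][O-:9]`, a chain of carbon C1, nitrogen N4 and oxygen O9 with a cyano group on C1, and `N#C[C:5]1=[CH:2]CCC1`, a five-membered carbon ring whose double bond joins C5 and C2. C5 bears a cyano group, C2 bears a hydrogen. In both paths the ends of the chain, C1 and O9, each bind to one carbon of that double bond, and in both the reacting atoms form a ring of five atoms at the transition state. In both, C1-N4 drops to a double bond and C5-C2 to a single bond as drawn.

Where is the fork, then? It lies in which end meets which carbon. On the cyano-bearing carbon at carbon path, C1-C5 forms and O9-C2 forms, giving `N#C[C:1]1=[N:4][O:9][C@@H:2]2CCC[C@:5]12C#N`. On the cyano-bearing carbon at oxygen path, C1-C2 forms and O9-C5 forms, giving `N#CC1=NO[C@@]2(C#N)CCC[C@@H]12`. The same kinds of bond, then, with the cyano group of the ring next to a different neighbour.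

What do you want to know? How far along each transition state lies, how evenly the bond changes proceed in each, where the charge sits on the two ring carbons, and how high each barrier is.

A word on definitions: the charges are IAO charges and the bond orders are of Wiberg's kind, in the IAO basis, at B3LYP-D3(BJ)/def2-SVP. On position, the transition state is early in both paths. Many features do not separate the rivals: the two paths are about the same in the mean share of their change in bond order that the two forming bonds have made, the charge on C1 and the charge on O9, all at the transition state.

What does separate them? Look at how evenly the bonds change: the synchronicity at the transition state of the cyano-bearing carbon at carbon path, 0.96, is larger than that at the transition state of the cyano-bearing carbon at oxygen path, 0.75. Look next at the two carbons of the former double bond. The optimised saddle point has -0.06 e on C5 at the transition state of the cyano-bearing carbon at carbon path and -0.05 e on C2. Turn to the other orientation, and you find -0.12 e on C2 at the transition state of the cyano-bearing carbon at oxygen path and -0.01 e on C5.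

Now the energies, and a convention for them: energies are given in electronic energy at ωB97M-V/def2-TZVP//B3LYP-D3(BJ)/def2-SVP in the gas phase, unless something else is named, and a barrier is counted from the separated molecules. How high are the two barriers? In the calculation, the barrier in electronic energy above the separated molecules at ωB97M-V/def2-TZVP//B3LYP-D3(BJ)/def2-SVP in the gas phase on the cyano-bearing carbon at carbon path, 13.6 kcal/mol, and that on the cyano-bearing carbon at oxygen path, 12.9 kcal/mol, are about the same. And the gap between them? You read that the barrier in electronic energy above the separated molecules at ωB97M-V/def2-TZVP//B3LYP-D3(BJ)/def2-SVP in the gas phase of the cyano-bearing carbon at oxygen path and that of the cyano-bearing carbon at carbon path lie 0.7 kcal/mol apart, which counts as about the same. What about the products? Here the reaction energy in electronic energy between the separate, relaxed molecules of the two sides at ωB97M-V/def2-TZVP//B3LYP-D3(BJ)/def2-SVP in the gas phase on the cyano-bearing carbon at carbon path, -49.0 kcal/mol, and that on the cyano-bearing carbon at oxygen path, -49.5 kcal/mol, are about the same.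

The verdict is this: the cyano-bearing carbon at oxygen path and the cyano-bearing carbon at carbon path lie too close to name a winner.

One more look, at the level of the geometries themselves: the barrier in electronic energy above the separated molecules at B3LYP-D3(BJ)/def2-SVP in the gas phase on the cyano-bearing carbon at oxygen path, 8.9 kcal/mol, is lower than that on the cyano-bearing carbon at carbon path, 10.5 kcal/mol.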